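In `C/[CH:2]=[CH:6]/CC#N.Clc1ccc([C:4](=[O:7])[O:10][OH:1])cc1>>C[C@@H:2]1[C@@H:6](CC#N)[O:1]1.Clc1ccc([C:4]([OH:7])=[O:10])cc1` three bonds form and two break: O1 leaves the peroxy acid, C2-O1 and C6-O1 form, O1-O10 and O1-H1 break, and H1 ends up on O7 in the new H1-O7 bond. On the acid's own carbon, C4-O7 drops to a single bond and O10-C4 rises to a double bond; in the alkene, C2-C6 drops to a single bond.

The alkene partner, `C/[CH:2]=[CH:6]/CC#N`, is the same in both reactions: C2 carries the methyl group and C6 carries the arm with the cyano group. What changes is the group on C4. The ring of `[O:7]=[C:4]([O:10][OH:1])c1ccc(Cl)cc1`, with its one chlorine, gives way to the ring of `[O:7]=[C:4]([O:10][OH:1])c1c(F)c(F)c(F)c(F)c1F`, with its five fluorines. That group sits on C4, and C4 stands next to O7, which takes up H1, and next to O10, which gives up O1. The alkene carbons lie beyond O1, at the other end of the reacting atoms.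

So a chemist swapping one acid for the other has some plain questions. What does the swap do to the barrier? Does it touch H1-O7, close to the group, or does it reach out to C2 and C6? Does O1 reach the two alkene carbons evenly in each reaction?

The level is ωB97M-V/def2-TZVP//B3LYP-D3(BJ)/def2-SVP in the gas phase and the energies are given in electronic energy, unless something else is named; a barrier is counted from the separated molecules. On the barrier, going from the 4-chlorophenyl member to the pentafluorophenyl member lowers the barrier in electronic energy above the separated molecules at ωB97M-V/def2-TZVP//B3LYP-D3(BJ)/def2-SVP in the gas phase by 2.0 kcal/mol, from 22.6 kcal/mol to 20.6 kcal/mol.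

Now to the transition states, starting at O7, the atom next to C4 that takes up a new bond. On the acid side, H1-O7 at the transition state of the pentafluorophenyl member, 1.64 Å, is longer than that bond at the transition state of the 4-chlorophenyl member, 1.59 Å. Out at the alkene, where O1 meets C6, C6-O1 at the transition state of the 4-chlorophenyl member, 2.02 Å, is shorter than that bond at the transition state of the pentafluorophenyl member, 2.06 Å. Across the two alkene carbons, C6-O1 at the transition state of the 4-chlorophenyl member, 2.02 Å, is shorter than C2-O1, 2.13 Å. The other reaction has its own pair: C2-O1 at the transition state of the pentafluorophenyl member, 2.14 Å, is longer than C6-O1, 2.06 Å.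

The bond orders are of Wiberg's kind, in the IAO basis, at B3LYP-D3(BJ)/def2-SVP. How far has each bond come within each reaction? At the transition state of the 4-chlorophenyl member, O1-O10 is further along than O1-H1, and at the transition state of the 4-chlorophenyl member, H1-O7 is less advanced than C6-O1. Next to that, at the transition state of the pentafluorophenyl member, O1-H1 is less advanced than O1-O10, and at the transition state of the pentafluorophenyl member, H1-O7 is less advanced than C6-O1.

For the remaining bonds and the overall balance of the change, the two members are about the same in the C2-O1 distance, the O1-H1 distance, the O1-O10 distance, the mean share of their change in bond order that the several forming and breaking bonds have made and the synchronicity, all at the transition state. As for the place on the path, the transition state is early in both members. Where the step ends, the reaction energy in electronic energy between the separate, relaxed molecules of the two sides at ωB97M-V/def2-TZVP//B3LYP-D3(BJ)/def2-SVP in the gas phase for the 4-chlorophenyl member, -52.2 kcal/mol, and that for the pentafluorophenyl member, -52.7 kcal/mol, are about the same.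

One more pair of barriers can be set beside the pair above: the barrier in electronic energy above the separated molecules at B3LYP-D3(BJ)/def2-SVP in the gas phase for the pentafluorophenyl member, 9.7 kcal/mol, is lower than that for the 4-chlorophenyl member, 11.5 kcal/mol.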